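The groups on the reacting atoms can be read straight off the drawing: `C/[C:2](C1CC1)=[S+:3]\[O-:1].COC(=O)[CH:9]=[CH2:8]>>COC(=O)[C@@H:9]1[O:1][S:3][C@:2](C)(C2CC2)[CH2:8]1`. C2 carries a methyl group and a cyclopropyl group and is double-bonded to S3, and S3 carries O1. In the alkene, C9 carries the ester group and C8 is a plain methylene end. Two bonds form, C2-C8 and O1-C9, while C2-S3 and C8-C9 each drop to a single bond. The product holds a five-membered ring with one sulfur and one oxygen in it.

The step drawn here, read from left to right, is a 1,3-dipolar cycloaddition of a sulfine (a thiocarbonyl oxide) to an alkene.

The forecaster reasoned that the two groups on C2 would make it electron rich. It expected a good pairing with C8 as the electron-poor end, and that should ease the barrier. The forecaster thought that C2 would pay a price on becoming a quaternary centre. It argued that O1 would have to bond to the ester-bearing carbon C9. It judged sulfines to be moderately reactive dipoles, and it inferred a barrier from that balance. For the reaction energy, the forecaster reasoned that trading two pi bonds for two sigma bonds would pay strongly. It expected the weak sulfur-oxygen single bond and the loss of the polarized carbon-sulfur-oxygen system to temper that gain.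

Now for figures: the level is ωB97M-V/def2-TZVP//B3LYP-D3(BJ)/def2-SVP in the gas phase and the energies are given in electronic energy, unless something else is named; a barrier is counted from the separated molecules. The calculation finds a 19.0 kcal/mol barrier in electronic energy above the separated molecules at ωB97M-V/def2-TZVP//B3LYP-D3(BJ)/def2-SVP in the gas phase. The blind forecast of 17.0 kcal/mol for the barrier in electronic energy above the separated molecules at ωB97M-V/def2-TZVP//B3LYP-D3(BJ)/def2-SVP in the gas phase was 2.0 kcal/mol too low, which counts as a hit.

The same saddle point also carries a 26.0 kcal/mol barrier in electronic energy above the complex of the two partners at ωB97M-V/def2-TZVP//B3LYP-D3(BJ)/def2-SVP in the gas phase. Now the gap between the two zeros at the level of the geometries. Counted from the complex of the two partners the barrier in electronic energy at B3LYP-D3(BJ)/def2-SVP in the gas phase is 11.5 kcal/mol higher than counted from the separated molecules. Keep basis-set superposition in mind: with a double-zeta basis, partners that sit close use each other's basis functions, so the complex and the saddle point both come out a few kcal/mol too low relative to the separated molecules.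

Next comes the method. The geometries stay fixed and only the energy calculation changes. Side by side, the barrier in electronic energy above the separated molecules in the gas phase, always with the saddle point and the minima on both sides as optimised at B3LYP-D3(BJ)/def2-SVP, comes to 7.4 kcal/mol at B3LYP-D3(BJ)/def2-SVP, 17.0 kcal/mol at B3LYP-D3(BJ)/def2-TZVP, 13.6 kcal/mol at M06-2X/6-311+G(d,p), 7.0 kcal/mol at PBE0-D3(BJ)/def2-SVP and 19.0 kcal/mol at ωB97M-V/def2-TZVP. Starting from the geometry's own number, going from B3LYP-D3(BJ)/def2-SVP to B3LYP-D3(BJ)/def2-TZVP//B3LYP-D3(BJ)/def2-SVP, in electronic energy in the gas phase, raises the barrier, counted from the separated molecules, by 9.7 kcal/mol. A second comparison runs as follows: going from B3LYP-D3(BJ)/def2-SVP to M06-2X/6-311+G(d,p)//B3LYP-D3(BJ)/def2-SVP, in electronic energy in the gas phase, raises the barrier, counted from the separated molecules, by 6.2 kcal/mol. Keeping the basis set, going from B3LYP-D3(BJ)/def2-SVP to PBE0-D3(BJ)/def2-SVP//B3LYP-D3(BJ)/def2-SVP, in electronic energy in the gas phase, moves the barrier, counted from the separated molecules, by 0.3 kcal/mol, which counts as about the same.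

Continuum solvent comes last. Going from the gas phase to a conductor-like polarizable continuum model of acetonitrile at B3LYP-D3(BJ)/def2-SVP, in electronic energy, raises the barrier, counted from the separated molecules, by 2.2 kcal/mol, and going from the gas phase to the SMD (solvation model based on density) continuum model of acetonitrile at B3LYP-D3(BJ)/def2-SVP, in electronic energy, raises the barrier, counted from the separated molecules, by 2.1 kcal/mol. For the other solvent, going from the gas phase to a conductor-like polarizable continuum model of toluene at B3LYP-D3(BJ)/def2-SVP, in electronic energy, raises the barrier, counted from the separated molecules, by 1.2 kcal/mol, and going from the gas phase to the SMD (solvation model based on density) continuum model of toluene at B3LYP-D3(BJ)/def2-SVP, in electronic energy, raises the barrier, counted from the separated molecules, by 1.7 kcal/mol.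

That leaves the ring itself, where the step leads. The path shows a reaction energy in electronic energy between the minima at the two ends of the path at B3LYP-D3(BJ)/def2-SVP in the gas phase that comes to -25.6 kcal/mol. It also has a reaction energy in electronic energy between the minima at the two ends of the path at ωB97M-V/def2-TZVP//B3LYP-D3(BJ)/def2-SVP in the gas phase that comes to -22.7 kcal/mol. The calculation reports a reaction energy in electronic energy between the separate, relaxed molecules of the two sides at ωB97M-V/def2-TZVP//B3LYP-D3(BJ)/def2-SVP in the gas phase that comes to -30.4 kcal/mol. The blind forecast of -27.0 kcal/mol for the reaction energy in electronic energy between the separate, relaxed molecules of the two sides at ωB97M-V/def2-TZVP//B3LYP-D3(BJ)/def2-SVP in the gas phase was 3.4 kcal/mol too high.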